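Before any energy, what can the drawing itself vouch for? The drawing is `C[Se:8]c1cccc(F)c1.FC(F)(F)[C:5](=[O:4])[O:6][OH:1]>>C[Se@:8](c1cccc(F)c1)=[O:1].FC(F)(F)[C:5]([OH:4])=[O:6]`. On the left, Se8 carries a methyl group and a benzene ring with a fluorine meta to the selenium. The other molecule has a trifluoromethyl group on C5. C5 also holds O4, drawn double, and O6, which is joined to O1, and O1 bears H1. On the right, O1 stands on Se8 and the former H1 stands on O4. So Se8-O1 forms, H1-O4 forms, O1-H1 breaks and O1-O6 breaks. In the acid on the right, C5-O4 drops to a single bond and O6-C5 rises to a double bond.

As drawn, from left to right, this step is an oxidation of a selenide to the selenoxide by a peracid.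

The drawing leaves two things open. How high is the saddle point between these ends? And how much does that number depend on the level used to obtain it? The saddle point and the minima on both sides were optimised at B3LYP-D3(BJ)/def2-SVP, and every other level here is a single point on those geometries. Energies are given in electronic energy at B3LYP-D3(BJ)/def2-SVP in the gas phase and a barrier is counted from the complex of the two partners, unless something else is named.

A sceptic asks for the shifts before trusting any barrier. What does a change of basis set alone do? From B3LYP-D3(BJ)/def2-SVP to B3LYP-D3(BJ)/6-31G(d)//B3LYP-D3(BJ)/def2-SVP the barrier, counted from the complex of the two partners, falls by 2.3 kcal/mol; both barriers are in electronic energy in the gas phase. What does a change of functional alone do, on the basis set of the geometry's own level? From B3LYP-D3(BJ)/def2-SVP to ωB97X-D/def2-SVP//B3LYP-D3(BJ)/def2-SVP the barrier, counted from the complex of the two partners, rises by 7.0 kcal/mol; both barriers are in electronic energy in the gas phase. And if that new functional is kept and the basis set is changed as well? From B3LYP-D3(BJ)/def2-SVP to ωB97X-D/def2-TZVP//B3LYP-D3(BJ)/def2-SVP the barrier, counted from the complex of the two partners, rises by 5.3 kcal/mol; both barriers are in electronic energy in the gas phase. What remains is another functional on that same basis set. From B3LYP-D3(BJ)/def2-SVP to ωB97M-V/def2-TZVP//B3LYP-D3(BJ)/def2-SVP the barrier, counted from the complex of the two partners, rises by 5.2 kcal/mol; both barriers are in electronic energy in the gas phase.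

A shift leaves the height itself open, so what does each level actually give? For the saddle point between these two ends, the calculation starts from a barrier of 7.5 kcal/mol at B3LYP-D3(BJ)/def2-SVP in the gas phase, in electronic energy, above the complex of the two partners. With the basis set changed comes a barrier of 5.2 kcal/mol at B3LYP-D3(BJ)/6-31G(d)//B3LYP-D3(BJ)/def2-SVP in the gas phase, in electronic energy, above the complex of the two partners. The change of functional brings a barrier of 14.5 kcal/mol at ωB97X-D/def2-SVP//B3LYP-D3(BJ)/def2-SVP in the gas phase, in electronic energy, above the complex of the two partners. Next stands a barrier of 12.8 kcal/mol at ωB97X-D/def2-TZVP//B3LYP-D3(BJ)/def2-SVP in the gas phase, in electronic energy, above the complex of the two partners. The remaining functional gives a barrier of 12.7 kcal/mol at ωB97M-V/def2-TZVP//B3LYP-D3(BJ)/def2-SVP in the gas phase, in electronic energy, above the complex of the two partners.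

One question is still unanswered: what separates the two ends of the path? The computed starting point here is a -41.6 kcal/mol reaction energy at B3LYP-D3(BJ)/def2-SVP in the gas phase, in electronic energy, between the minima at the two ends of the path. With the basis set changed comes a -39.5 kcal/mol reaction energy at B3LYP-D3(BJ)/6-31G(d)//B3LYP-D3(BJ)/def2-SVP in the gas phase, in electronic energy, between the minima at the two ends of the path. The change of functional brings a -41.6 kcal/mol reaction energy at ωB97X-D/def2-SVP//B3LYP-D3(BJ)/def2-SVP in the gas phase, in electronic energy, between the minima at the two ends of the path. Next stands a -47.1 kcal/mol reaction energy at ωB97X-D/def2-TZVP//B3LYP-D3(BJ)/def2-SVP in the gas phase, in electronic energy, between the minima at the two ends of the path. The remaining functional gives a -45.4 kcal/mol reaction energy at ωB97M-V/def2-TZVP//B3LYP-D3(BJ)/def2-SVP in the gas phase, in electronic energy, between the minima at the two ends of the path.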